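`F[C:2]([CH:1]=[CH2:7])=[CH2:3].Fc1cccc(C[CH:8]=[O:9])c1`

Fluorine sits on C2 of the diene `F[C:2]([CH:1]=[CH2:7])=[CH2:3]`, the inner carbon between C1 and the terminal methylene C3. The other terminal methylene, C7, hangs on C1, which bears a hydrogen. In `Fc1cccc(C[CH:8]=[O:9])c1` the aldehyde carbon C8 carries a hydrogen and a methylene that links it to a fluorinated phenyl ring, and O9 is the carbonyl oxygen. The whole step as drawn: `F[C:2]([CH:1]=[CH2:7])=[CH2:3].Fc1cccc(C[CH:8]=[O:9])c1>>Fc1cccc(C[C@@H:8]2[CH2:7][CH:1]=[C:2](F)[CH2:3][O:9]2)c1`. As drawn, from left to right, this step is a hetero-Diels-Alder reaction of a diene with a heterodienophile.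

Two bonds form: C7-C8 forms and C3-O9 forms. The drawn product has a ring of six atoms: C8, C7, C1, C2, C3 and O9, with fluorine still on C2. C1-C2 rises to a double bond. C7-C1 drops to a single bond, C2-C3 drops to a single bond, and C8-O9 drops to a single bond. The transition state is endo, and its reacting atoms form a ring of six atoms.

How high is the barrier at that saddle point? In which kind of energy is it quoted, and from which zero is it counted?

Any number needs a convention first: unless something else is named, an energy here is an electronic energy at ωB97M-V/def2-TZVP on geometries from B3LYP-D3(BJ)/def2-SVP in the gas phase and a barrier is counted from the separated molecules. The calculation gives a 27.5 kcal/mol barrier at ωB97M-V/def2-TZVP//B3LYP-D3(BJ)/def2-SVP in the gas phase, in electronic energy, above the separated molecules. Zero-point energy enters next, with a 29.6 kcal/mol barrier at ωB97M-V/def2-TZVP//B3LYP-D3(BJ)/def2-SVP in the gas phase, in electronic energy with zero-point energy, above the separated molecules. The enthalpy rung of the ladder holds a 28.5 kcal/mol barrier at ωB97M-V/def2-TZVP//B3LYP-D3(BJ)/def2-SVP in the gas phase, in enthalpy, above the separated molecules.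

The free energy of activation is the free-energy difference between the transition state and the starting species, the quantity that enters a rate expression. The ladder now reaches a 44.3 kcal/mol barrier at ωB97M-V/def2-TZVP//B3LYP-D3(BJ)/def2-SVP in the gas phase, in free energy (harmonic, 1 atm), above the separated molecules. Swapping the treatment of the low modes brings a 44.4 kcal/mol barrier at ωB97M-V/def2-TZVP//B3LYP-D3(BJ)/def2-SVP in the gas phase, in free energy (low modes after Grimme, 1 atm), above the separated molecules. The change of standard state comes in with a 42.4 kcal/mol barrier at ωB97M-V/def2-TZVP//B3LYP-D3(BJ)/def2-SVP in the gas phase, in free energy (harmonic, 1 M), above the separated molecules. With both changes in place, the computed figure is a 42.5 kcal/mol barrier at ωB97M-V/def2-TZVP//B3LYP-D3(BJ)/def2-SVP in the gas phase, in free energy (low modes after Grimme, 1 M), above the separated molecules.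

What about the starting point? Everything so far begins at the separated molecules. The other zero is the complex that the two partners form, the minimum at the reactant end of the path. From there, the saddle point stands at a 31.0 kcal/mol barrier at ωB97M-V/def2-TZVP//B3LYP-D3(BJ)/def2-SVP in the gas phase, in electronic energy, above the complex of the two partners. The free-energy version from that same minimum is a 34.9 kcal/mol barrier at ωB97M-V/def2-TZVP//B3LYP-D3(BJ)/def2-SVP in the gas phase, in free energy (low modes after Grimme, 1 M), above the complex of the two partners.

How far apart do the two zeros lie on the level of the geometries? Counted from the complex of the two partners the barrier in electronic energy at B3LYP-D3(BJ)/def2-SVP in the gas phase is 5.2 kcal/mol higher than counted from the separated molecules. Keep basis-set superposition in mind: with a double-zeta basis, partners that sit close use each other's basis functions, so the complex and the saddle point both come out a few kcal/mol too low relative to the separated molecules.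

Where does the step lead? It leads to `FC1=CC[C@@H](Cc2cccc(F)c2)OC1`. The step shows a -19.5 kcal/mol reaction energy at ωB97M-V/def2-TZVP//B3LYP-D3(BJ)/def2-SVP in the gas phase, in electronic energy, between the minima at the two ends of the path. It also shows a -18.4 kcal/mol reaction energy at B3LYP-D3(BJ)/def2-SVP in the gas phase, in electronic energy, between the minima at the two ends of the path.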